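`N#C[C:7]1=[C:2](c2ccccc2Cl)[C@H:6]2O[C@@H:4]1[CH:1]=[CH:5]2`

How much does changing the aryl group on C2 shift the barrier for losing acetylene from this bicycle?

Let us take it slowly and begin with what sits where, using the 2-chlorophenyl member as drawn: `N#C[C:7]1=[C:2](c2ccccc2Cl)[C@H:6]2O[C@@H:4]1[CH:1]=[CH:5]2>>N#C[c:7]1[c:2](-c2ccccc2Cl)[cH:6]o[cH:4]1.[CH:5]#[CH:1]`. C2 carries the aryl ring and C7 carries the cyano group, with a double bond between those two carbons. Next to them stand the bridgehead carbons C6 and C4, linked to each other through the ring oxygen. C1 and C5 make up the other two-carbon bridge, and they are joined by a double bond.

Two bonds break, C6-C5 and C4-C1. C1 and C5 leave as acetylene. The five-membered ring that holds the oxygen stays behind as a furan. The aryl group stands on C2, one bond away from C6, and neither breaking bond lies in the aryl ring itself.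

All five members share this frame and differ only in the aryl ring. In the 2-chlorophenyl member, the chlorine sits on the ring carbon next to the one bound to C2. The 4-(trifluoromethyl)phenyl member, `N#CC1=C(c2ccc(C(F)(F)F)cc2)[C@H]2C=C[C@@H]1O2`, has its group on the ring carbon opposite that bond. The pentafluorophenyl member, `N#CC1=C(c2c(F)c(F)c(F)c(F)c2F)[C@@H]2C=C[C@H]1O2`, has fluorine on all five free ring carbons. The 4-chlorophenyl member, `N#CC1=C(c2ccc(Cl)cc2)[C@@H]2C=C[C@H]1O2`, and the 4-bromophenyl member, `N#CC1=C(c2ccc(Br)cc2)[C@@H]2C=C[C@H]1O2`, carry a halogen at the opposite position as well.

Before any numbers, what would one expect from the structures alone? The forecaster reasoned that the forming furan would be electron-rich and that an aryl group pulling electron density out of it should lower the barrier. The forecaster expected that the pentafluorophenyl member would have the lowest barrier, and it reasoned that the fluorines should pull by induction. The forecaster expected that the 4-(trifluoromethyl)phenyl member would come next. The forecaster judged that bromine and chlorine at the para position would pull weakly and nearly alike, and it thought that the more polarizable bromine would accept slightly more. That would put the 4-bromophenyl member just below the 4-chlorophenyl member. The forecaster argued that the ortho chlorine of the 2-chlorophenyl member would twist the aryl ring out of the plane of C2 and C6 and cut off the conjugation. It expected that the ring would also be pushed toward the hydrogen on C6 at a small cost, and it judged that this member would have the highest barrier.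

Now we can turn to the energies. Energies are given in electronic energy at ωB97M-V/def2-TZVP//B3LYP-D3(BJ)/def2-SVP in the gas phase, unless something else is named, and a barrier is counted from the reactant at its lowest located minimum.

The blind forecast that the barriers would rise in the order the pentafluorophenyl member, the 4-(trifluoromethyl)phenyl member, the 4-bromophenyl member, the 4-chlorophenyl member and the 2-chlorophenyl member stays open: the calculation does not settle it: in rising order of the barrier in electronic energy above the reactant at its lowest located minimum at ωB97M-V/def2-TZVP//B3LYP-D3(BJ)/def2-SVP in the gas phase: the 4-(trifluoromethyl)phenyl member, 43.0 kcal/mol, and the 2-chlorophenyl member, 43.1 kcal/mol, and the pentafluorophenyl member, 43.2 kcal/mol, and the 4-bromophenyl member, 43.4 kcal/mol, and the 4-chlorophenyl member, 43.5 kcal/mol, about the same.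

The five members cover a range of 0.5 kcal/mol between the lowest and the highest value of the barrier in electronic energy above the reactant at its lowest located minimum at ωB97M-V/def2-TZVP//B3LYP-D3(BJ)/def2-SVP in the gas phase in the series. Alongside it comes a range of 0.6 kcal/mol between the lowest and the highest value of the barrier in electronic energy above the reactant at its lowest located minimum at B3LYP-D3(BJ)/def2-SVP in the gas phase in the series.

Which other quantity changes from member to member along with the barrier? Start with the energy of the whole reaction. In rising order of the reaction energy in electronic energy between the separate, relaxed molecules of the two sides at ωB97M-V/def2-TZVP//B3LYP-D3(BJ)/def2-SVP in the gas phase: the pentafluorophenyl member, 18.7 kcal/mol, and the 4-(trifluoromethyl)phenyl member, 18.9 kcal/mol, and the 2-chlorophenyl member, 19.4 kcal/mol, and the 4-bromophenyl member, 19.4 kcal/mol, and the 4-chlorophenyl member, 19.4 kcal/mol, about the same.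

Next come the breaking bonds and the charges. The charges are IAO charges and the bond orders are of Wiberg's kind, in the IAO basis, at B3LYP-D3(BJ)/def2-SVP.

How far have C6-C5 and C4-C1 come at the transition state? The transition state is late in all five members. Take the 2-chlorophenyl member: C6-C5 stands at 62% of its change in bond order at the transition state of the 2-chlorophenyl member, and C4-C1 stands at 59% of its change in bond order. Turn to the pentafluorophenyl member: C6-C5 stands at 62% of its change in bond order at the transition state of the pentafluorophenyl member, and C4-C1 stands at 58% of its change in bond order. For the 4-(trifluoromethyl)phenyl member, C6-C5 stands at 62% of its change in bond order at the transition state of the 4-(trifluoromethyl)phenyl member, and C4-C1 stands at 60% of its change in bond order. Two of the halogen members can be stated directly: C6-C5 and C4-C1 are about equally far along at the transition state of the 4-chlorophenyl member, and C6-C5 and C4-C1 are about equally far along at the transition state of the 4-bromophenyl member.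

Last, look at the charges on the two carbons that leave as acetylene. The 2-chlorophenyl member carries a charge of -0.21 e on C1 at the transition state of the 2-chlorophenyl member and a charge of -0.21 e on C5. The pentafluorophenyl member carries a charge of -0.20 e on C1 at the transition state of the pentafluorophenyl member and a charge of -0.21 e on C5.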